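In `C/[CH:6]=[CH:7]/[CH:5]=[CH:1]/Cl.c1cncc(C[CH:8]=[O:9])c1>>C[C@H:6]1[CH:7]=[CH:5][C@@H:1](Cl)[C@@H:8](Cc2cccnc2)[O:9]1`, the chlorine atom sits on C1, one end of the conjugated chain, and a methyl group sits on C6, the other end. C5 and C7, between them, carry hydrogen and no other group. In the second molecule, C8 is the aldehyde carbon, double-bonded to O9, and a methylene group joins C8 to a pyridine ring. As drawn, from left to right, this step is a hetero-Diels-Alder reaction of a diene with a heterodienophile.

Two bonds form: C1-C8, which joins the chlorine-bearing carbon to the aldehyde carbon, and C6-O9, which joins the methyl-bearing carbon to the aldehyde oxygen. C1-C5 drops to a single bond, C7-C6 drops to a single bond and C8-O9 drops to a single bond, while C5-C7 rises to a double bond. The product ring, as drawn, holds six atoms, O9, C8, C1, C5, C7 and C6, and C1, C6 and C8 are its three stereocentres.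

At the saddle point the reacting atoms form a ring of six atoms, and the transition state is endo. That saddle point and the minima on both sides were optimised at B3LYP-D3(BJ)/def2-SVP in gas phase; each other level is a single point on those same geometries. How high is the barrier at the geometry's own level, and how far does the number differ at each other level?

Unless something else is named, barriers are counted from the separated molecules and given in electronic energy, in the gas phase, at B3LYP-D3(BJ)/def2-SVP.

Taking the levels one functional after another, with B3LYP-D3(BJ)/def2-SVP as the reference, B3LYP/6-31G(d)//B3LYP-D3(BJ)/def2-SVP gives a barrier, counted from the separated molecules, that is 14.0 kcal/mol higher, in electronic energy in the gas phase. Next in turn, with B3LYP-D3(BJ)/def2-SVP as the reference, B3LYP-D3(BJ)/6-31G(d)//B3LYP-D3(BJ)/def2-SVP moves the barrier, counted from the separated molecules, by no more than 0.2 kcal/mol, in electronic energy in the gas phase: the two values count as about the same. For the third single point, with B3LYP-D3(BJ)/def2-SVP as the reference, M06-2X/6-31G(d)//B3LYP-D3(BJ)/def2-SVP gives a barrier, counted from the separated molecules, that is 3.6 kcal/mol higher, in electronic energy in the gas phase. The fourth brings a further basis set into play: with B3LYP-D3(BJ)/def2-SVP as the reference, ωB97M-V/def2-TZVP//B3LYP-D3(BJ)/def2-SVP gives a barrier, counted from the separated molecules, that is 6.6 kcal/mol higher, in electronic energy in the gas phase. For the fifth, with B3LYP-D3(BJ)/def2-SVP as the reference, ωB97X-D/def2-SVP//B3LYP-D3(BJ)/def2-SVP gives a barrier, counted from the separated molecules, that is 3.9 kcal/mol higher, in electronic energy in the gas phase.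

What are the barriers themselves? On the geometries optimised at B3LYP-D3(BJ)/def2-SVP, the saddle point's and those of the minima on both sides, the barrier in electronic energy above the separated molecules in the gas phase comes to 12.7 kcal/mol at B3LYP-D3(BJ)/def2-SVP, 26.7 kcal/mol at B3LYP/6-31G(d), 12.9 kcal/mol at B3LYP-D3(BJ)/6-31G(d), 16.3 kcal/mol at M06-2X/6-31G(d), 19.3 kcal/mol at ωB97M-V/def2-TZVP and 16.6 kcal/mol at ωB97X-D/def2-SVP.

How far does the energy of the reaction itself differ from level to level? The step has a reaction energy that comes to -29.5 kcal/mol in electronic energy between the separate, relaxed molecules of the two sides at B3LYP-D3(BJ)/def2-SVP in the gas phase. The first single point brings a reaction energy that comes to -19.6 kcal/mol in electronic energy between the separate, relaxed molecules of the two sides at B3LYP/6-31G(d)//B3LYP-D3(BJ)/def2-SVP in the gas phase. The second brings a reaction energy that comes to -29.2 kcal/mol in electronic energy between the separate, relaxed molecules of the two sides at B3LYP-D3(BJ)/6-31G(d)//B3LYP-D3(BJ)/def2-SVP in the gas phase. The third has a reaction energy that comes to -35.4 kcal/mol in electronic energy between the separate, relaxed molecules of the two sides at M06-2X/6-31G(d)//B3LYP-D3(BJ)/def2-SVP in the gas phase. Next comes a reaction energy that comes to -30.6 kcal/mol in electronic energy between the separate, relaxed molecules of the two sides at ωB97M-V/def2-TZVP//B3LYP-D3(BJ)/def2-SVP in the gas phase. The list closes with a reaction energy that comes to -34.2 kcal/mol in electronic energy between the separate, relaxed molecules of the two sides at ωB97X-D/def2-SVP//B3LYP-D3(BJ)/def2-SVP in the gas phase.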